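`[N-:1]=[N+:5]=[O:6].COC(=O)[C:2](OC(C)=O)=[CH2:8]`

Student: Which bonds does this step make, and how much does its result depend on the method?

Tutor: Start with the drawing, where a methyl ester group and an acetoxy group both sit on C2: `[N-:1]=[N+:5]=[O:6].COC(=O)[C:2](OC(C)=O)=[CH2:8]>>COC(=O)[C@@:2]1(OC(C)=O)[N:1]=[N:5][O:6][CH2:8]1`. As drawn, from left to right, this step is a 1,3-dipolar cycloaddition of nitrous oxide to an alkene. C2 is one end of the alkene; its ester group is bonded through the carbonyl carbon, its acetoxy group through an oxygen atom. The other end, C8, is a methylene end with two hydrogens. The partner on the left is an open chain of three atoms with N5 in the middle. N1 is the terminal nitrogen and carries the formal negative charge, N5 carries the formal positive charge, and O6 is the terminal oxygen. On the product side stands one molecule, a five-membered ring of C2, N1, N5, O6 and C8 with no formal charges. Two bonds form: O6-C8 joins the oxygen end of the chain to the methylene carbon, and N1-C2 joins the nitrogen end to the carbon that bears the two groups. O6-N5 drops to a single bond, and C8-C2 drops to a single bond. C2 now holds four different substituents, and the product is drawn with one configuration there.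

All energies are electronic energies in the gas phase; a reaction energy is the difference between the separate, relaxed molecules of the two sides; one set of geometries, optimised at B3LYP-D3(BJ)/def2-SVP, serves both levels. For this step the calculation gives a reaction energy of -4.5 kcal/mol at B3LYP-D3(BJ)/def2-SVP and of -9.6 kcal/mol at ωB97M-V/def2-TZVP, a shift of -5.1 kcal/mol. In this class, with 152 steps counted, the shift has its median at -5.0 kcal/mol; -6.2 kcal/mol to -3.9 kcal/mol holds eight of ten; this step is among those counted and lies inside that span. Given a further step of the class, the estimate of the reaction energy at ωB97M-V/def2-TZVP is the value at B3LYP-D3(BJ)/def2-SVP less 5.0 kcal/mol, give or take 1.2 kcal/mol, that span's farthest reach from its median; that margin is on the change of level alone. Worked on this step, -4.5 kcal/mol less 5.0 kcal/mol makes -9.5 kcal/mol, where ωB97M-V/def2-TZVP gives -9.6 kcal/mol; 0.1 kcal/mol apart, inside the margin.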